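Start with the ring of six atoms in which the bonds change, as this reaction draws it: `CS/[CH:8]=[CH:4]/[CH:7]=[CH2:3].CO/[CH:9]=[CH:6]/C=O>>CO[C@H:9]1[CH2:3][CH:7]=[CH:4][C@H:8](SC)[C@@H:6]1C=O`. Walk round it and you meet C3, C7, C4, C8, C6 and C9. As drawn, from left to right, this step is a Diels-Alder reaction.

Where do those six atoms come from? One molecule, `[CH2:3]=[CH:7]/[CH:4]=[CH:8]/SC`, brings the chain C3, C7, C4, C8, with double bonds at C3-C7 and C4-C8 and the methylthio group on C8. The other, `CO/[CH:9]=[CH:6]/C=O`, brings C9 and C6, joined by a double bond, with the methoxy group on C9 and the formyl group on C6.

What must happen in the ring? C3-C9 is a new bond and C8-C6 is a new bond, so two bonds form. C7-C4 rises to a double bond. C3-C7 drops to a single bond, C4-C8 drops to a single bond, and C9-C6 drops to a single bond. The product, `CO[C@H:9]1[CH2:3][CH:7]=[CH:4][C@H:8](SC)[C@@H:6]1C=O`, keeps the three groups on C8, C9 and C6. The saddle point is endo, and the carbonyl group on C6 is s-cis.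

Now you want one number for the climb. But what is "the barrier" of a single saddle point? Which energy do you quote, counted from which zero, at which level? And how far does the number move when the level moves and the structures stay put?

Unless something else is named, an energy here is an electronic energy at ωB97M-V/def2-TZVP on geometries from B3LYP-D3(BJ)/def2-SVP in the gas phase and a barrier is counted from the separated molecules. In the calculation, this saddle point carries a 20.7 kcal/mol barrier above the separated molecules, in electronic energy at ωB97M-V/def2-TZVP//B3LYP-D3(BJ)/def2-SVP in the gas phase.

Is that the barrier, then? Hold the geometries still and put the other levels beside it. Keeping the structures of the saddle point and of the minima on both sides as B3LYP-D3(BJ)/def2-SVP gave them, the barrier in electronic energy above the separated molecules in the gas phase is 13.5 kcal/mol at B3LYP-D3(BJ)/def2-SVP, 13.6 kcal/mol at B3LYP-D3(BJ)/6-31G(d), 16.0 kcal/mol at M06-2X/6-31G(d), 11.3 kcal/mol at PBE0-D3(BJ)/def2-SVP and 20.7 kcal/mol at ωB97M-V/def2-TZVP.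

How does each one stand against the level that produced the geometries? You have three comparisons to make. For the first, with B3LYP-D3(BJ)/def2-SVP as the reference, B3LYP-D3(BJ)/6-31G(d)//B3LYP-D3(BJ)/def2-SVP moves the barrier, counted from the separated molecules, by no more than 0.1 kcal/mol, in electronic energy in the gas phase: the two values count as about the same. For the second, with B3LYP-D3(BJ)/def2-SVP as the reference, M06-2X/6-31G(d)//B3LYP-D3(BJ)/def2-SVP gives a barrier, counted from the separated molecules, that is 2.5 kcal/mol higher, in electronic energy in the gas phase. For the third, with B3LYP-D3(BJ)/def2-SVP as the reference, PBE0-D3(BJ)/def2-SVP//B3LYP-D3(BJ)/def2-SVP gives a barrier, counted from the separated molecules, that is 2.2 kcal/mol lower, in electronic energy in the gas phase.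

Finally, where does the step lead? You arrive at the product, and two numbers describe the arrival. The step has a reaction energy that comes to -25.8 kcal/mol between the minima at the two ends of the path, in electronic energy at ωB97M-V/def2-TZVP//B3LYP-D3(BJ)/def2-SVP in the gas phase. It also has a reaction energy that comes to -20.7 kcal/mol between the minima at the two ends of the path, in electronic energy at B3LYP-D3(BJ)/def2-SVP in the gas phase.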